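`Brc1ccc([C:5](CSCc2ccccc2)=[O:3])cc1.[IrH+:6]1<-2<-3<-4<-5(<-[NH2:7]CC[N:4]1S(c1ccc(C)cc1)(=O)=O)<-[cH]1[cH]5[cH]2[cH]3[cH-]14`

The ketone you asked about, benzylthiomethyl para-bromophenyl ketone, has O3 on C5, and C5 also carries a para-bromophenyl ring and a methylene that leads through sulfur to a benzyl group; no bond joins it to Ir6. Here is its step with the hydrido iridium amine complex, which ends as the alcohol and the amido iridium complex: `Brc1ccc([C:5](CSCc2ccccc2)=[O:3])cc1.[IrH+:6]1<-2<-3<-4<-5(<-[NH2:7]CC[N:4]1S(c1ccc(C)cc1)(=O)=O)<-[cH]1[cH]5[cH]2[cH]3[cH-]14>>Brc1ccc([C@@H:5](CSCc2ccccc2)[OH:3])cc1.[Ir+:6]1<-2<-3<-4<-5([N:4](CC[NH:7]1)S(=O)(c1ccc(C)cc1)=O)<-[cH-]1[cH]2[cH]5[cH]4[cH]13`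

The origin of the coordinates and energies is OrbMol v2, which is a neural network potential. At the start and at the end the two drawn molecules form a single complex. At the start Ir6 holds cyclopentadienyl and a tosylated ethylenediamine, and H6 sits on Ir6 while H7 sits on N7. An arrow shows a ligand atom that lends electrons to the metal, and arrows from neighbouring carbons stand for one side-on hold. The charges drawn on the metal and on its ring cancel, and the complex is neutral. In kind, the step is a transfer of two hydrogens, one from iridium and one from nitrogen, to a carbonyl group. As drawn, C5-H6 and O3-H7 form while Ir6-H6 and N7-H7 break. This is a single step of the cycle, from a complex treated as already formed. In the arrangement computed, the aromatic ring on C5 points away from the ring ligand of Ir6.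

The forecaster was given the structures, the type of step, the method and a remark on the start, and no number. The forecaster pictured one concerted delivery outside the metal's coordination sphere, with H6 passing to C5 as H7 passed to O3 and the ketone held in a ring of partial bonds. It took the start for a pre-organised, hydrogen-bonded pair, and judged that a barrier counted from there ought to stay modest. The sulfonyl group on N4 made H7 more acidic, it reasoned, and the bromo-substituted ring and the sulfur-bearing methylene made C5 somewhat more electrophilic. Against that it set a bare cyclopentadienyl ring, which left H6 less hydridic than a permethylated ring would, a heavy metal gripping its hydride firmly, a gas phase offering no help to the charge separation at the saddle point, and the lack of any attractive contact between the aryl ring and the ring ligand. For the overall energy it weighed the nitrogen-to-metal pi interaction gained in the amido product and the new carbon-hydrogen and oxygen-hydrogen bonds against the lost metal-hydride bond and the mere hydrogen bond left to the alcohol, and it called the step slightly uphill. An uphill step with hydride leading proton, it concluded, had to pass a saddle point with H6 only partly across.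

Here is what the calculation found. OrbMol v2 was fitted to ωB97M-V/def2-TZVPD, and a small network taught at this level on similar steps corrected the electronic energies. Zero-point energy is not part of the electronic energies, while a hydrogen moves in this step. Energies are gas-phase electronic energy, measured from the starting minimum. The ketone faces a barrier of 14.9 kcal/mol. The start is one located arrangement of the partners, in one conformer, which need not be the lowest. On the barrier the forecaster gave 10.0 kcal/mol, which is 4.9 kcal/mol too low. The step ends 3.1 kcal/mol above its start. For end minus start the guess came to 3.0 kcal/mol, 0.1 kcal/mol too low.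

Now for the bonds themselves. The hydride still bridges metal and carbon at the transition state, nearer to carbon, while the proton is on the move. N7-H7 is 1.02 Å at the start and 1.12 Å at the transition state. O3-H7 is 0.98 Å at the end. The saddle-point length of O3-H7 is left out, as the method fixes it less well. At the start O3-C5 is 1.21 Å, at the saddle point 1.33 Å, at the end 1.41 Å. At the transition state Ir6-N7 stands at 2.08 Å; it is 2.14 Å at the start and 1.94 Å at the end. Ir6-N4 is 2.11 Å at the start, 2.03 Å at the saddle and 2.01 Å at the end. The angle Ir6-H6-C5 measures 153° at the transition state, and the angle N7-H7-O3 is 167° at the saddle point. Ir6-H6 is 1.60 Å at the start and 2.04 Å at the saddle. For Ir6-H6 at the saddle the guess came to 1.74 Å, 0.30 Å too short. At the saddle point C5-H6 is 1.18 Å, at the end 1.10 Å. For C5-H6 at the saddle the forecast stood at 1.60 Å, 0.42 Å too long.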